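The reaction as drawn, `COc1ccc([C:5]#[N+:1][CH2-:2])cc1.C[C:4]#[CH:8]>>COc1ccc([C:5]2=[N:1][CH2:2][CH:8]=[C:4]2C)cc1`, brings two molecules together. One of them, `COc1ccc([C:5]#[N+:1][CH2-:2])cc1`, is a chain of three atoms: C5 bears a para-methoxyphenyl ring, N1 in the middle carries a formal positive charge, and C2 is a methylene end with a formal negative charge. The other, `C[C:4]#[CH:8]`, has a triple bond between C4 and C8, with hydrogen on C8 and a methyl group on C4. In the methylthio member the alkyne is `CS[C:4]#[CH:8]`: C8 still bears hydrogen, and C4 now carries a methylthio group, attached through sulfur. Two bonds form, C5-C4 and C2-C8, and C4-C8 and C5-N1 each drop to a double bond. C5 and C2 are already linked through N1, so a ring closes. The varied group sits directly on C4, an atom that gains a bond.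

Three things are open. How high is the barrier in each member? How long is each forming bond at the transition state? Where does each reaction end?

The level is ωB97M-V/def2-TZVP//B3LYP-D3(BJ)/def2-SVP in the gas phase and the energies are given in electronic energy, unless something else is named; a barrier is counted from the separated molecules. In the calculation, from the methyl member to the methylthio member the barrier in electronic energy above the separated molecules at ωB97M-V/def2-TZVP//B3LYP-D3(BJ)/def2-SVP in the gas phase goes down by 5.2 kcal/mol, from 10.0 kcal/mol to 4.8 kcal/mol.

Now the transition states. The group stands on C4. The bond to ask about next is C5-C4. How long is it in each member? In the optimised structures, C5-C4 at the transition state of the methylthio member, 2.56 Å, is longer than that bond at the transition state of the methyl member, 2.51 Å. How does C2-C8, the new bond at the carbon bearing hydrogen, stand beside C5-C4 within each member? For the methyl member, C2-C8 at the transition state of the methyl member, 2.40 Å, is shorter than C5-C4, 2.51 Å. For the methylthio member, C5-C4 at the transition state of the methylthio member, 2.56 Å, is longer than C2-C8, 2.40 Å.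

Distance is one measure of progress, and bond order is another. By bond order is meant the Wiberg bond order in the IAO basis, at B3LYP-D3(BJ)/def2-SVP. On that measure, C2-C8 and C5-C4 are about equally far along at the transition state of the methyl member. Setting the two saddle points side by side, the two members are about the same in the C2-C8 distance, the share of its change in bond order that C5-C4 has made and the share of its change in bond order that C2-C8 has made, all at the transition state. Where do they stand on the path as a whole? The transition state is early in both members.

The remaining question concerns the end of the step, the drawn products `COc1ccc(C2=NCC=C2C)cc1` and `COc1ccc(C2=NCC=C2SC)cc1`. Here the calculation has it that the reaction energy in electronic energy between the separate, relaxed molecules of the two sides at ωB97M-V/def2-TZVP//B3LYP-D3(BJ)/def2-SVP in the gas phase for the methylthio member, -95.7 kcal/mol, is lower than that for the methyl member, -92.6 kcal/mol. Last comes a second pair of barriers: the barrier in electronic energy above the separated molecules at B3LYP-D3(BJ)/def2-SVP in the gas phase for the methylthio member, 1.5 kcal/mol, is lower than that for the methyl member, 7.3 kcal/mol.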